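In the reaction `c1cc([CH:3]=[CH2:4])cs1.FC(F)(F)[C:10](=[O:6])[O:9][OH:5]>>c1cc([C@H:3]2[CH2:4][O:5]2)cs1.FC(F)(F)[C:10]([OH:6])=[O:9]`, which bonds change, and what barrier does the step have?

As drawn, from left to right, this step is an epoxidation of an alkene by a peracid (the Prilezhaev reaction).

C4-O5 forms, C3-O5 forms and H5-O6 forms, while O5-H5 breaks and O5-O9 breaks. C4-C3 drops to a single bond, C10-O6 drops to a single bond, and O9-C10 rises to a double bond. That makes five bonds made or broken and three that change their order.

The alkene is `[CH2:4]=[CH:3]c1ccsc1`. Its ring has five members, four carbons and one sulfur, with two double bonds as drawn. The ethenyl group stands on a ring carbon that has no bond to sulfur, and one further ring carbon lies between that atom and the sulfur. C3 is the alkene carbon joined to the ring, and it carries one hydrogen. C4 is the methylene end, with two hydrogens and no other group.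

The peracid is `[O:6]=[C:10]([O:9][OH:5])C(F)(F)F`. C10 is its carbonyl carbon, and it carries the trifluoromethyl group, a double bond to O6 and a single bond to O9. O9 is joined to O5, and O5 carries H5. The chain of the peracid thus runs from C10 through O9 and O5 to H5, and O6 stands at the end of the carbonyl group with no hydrogen on it. No atom in either molecule carries a formal charge.

The products are `c1cc([C@H:3]2[CH2:4][O:5]2)cs1` and `[O:9]=[C:10]([OH:6])C(F)(F)F`. New in the first is a three-membered ring of C3, C4 and O5, drawn with one configuration at C3. New in the second is the former H5 on O6, with O9 as the carbonyl oxygen on C10.

B3LYP-D3(BJ)/def2-SVP for energies, geometries and harmonic frequencies alike, ideal gases at 298.15 K and 1 atm each; in this class two molecules meet at the saddle point, and barriers count from the separated molecules.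

A Gibbs free energy of activation adds to the electronic barrier the changes in zero-point energy, thermal enthalpy and, times minus the temperature, entropy.

This reaction's barrier: 5.7 kcal/mol in electronic energy, 16.0 kcal/mol in free energy; the correction is +10.3 kcal/mol.

The entropy term alone comes to +10.3 kcal/mol: at the saddle point two molecules move as one unit, and free motion has turned into vibration.

177 reactions counted for the class: a median correction of +10.8 kcal/mol, four in five between +10.2 kcal/mol and +11.8 kcal/mol; here it lies inside that range.

Among these reactions a correction of +10.8 kcal/mol brought the electronic barrier to the one in free energy, within a margin of 1.0 kcal/mol, in at least four cases in five.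

For this reaction the sum is 16.5 kcal/mol, the computed barrier 16.0 kcal/mol: a gap of 0.5 kcal/mol, inside the margin.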